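How high is the barrier for `c1[n:7]nc(cc1)N1CCN(CC1)Cc1nc2ccccc2[nH]1.[CH3:9][Br:5]>>N1(CCN(Cc2[nH]c3ccccc3n2)CC1)c1ccc[n+:7]([CH3:9])n1.[Br-:5]`, and how long are N7-C9 and C9-Br5 in the transition structure?

The forecaster reasoned at a glance that two neutral partners would give a separated pair of charges. It expected nothing around that pair to stabilise it, and it argued that this would push the barrier up.

The step is a halide displacement at carbon by the ring nitrogen of a pyridine-type heteroarene.

Let me show you what the drawing holds. On the left, N7 is a neutral ring nitrogen beside a second ring nitrogen, and C9 is a methyl carbon bonded to bromine. On the right, N7 bears a positive charge and carries C9, and bromide stands alone. So N7-C9 forms and C9-Br5 breaks.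

Now take the forecaster's view of the nucleophile. The forecaster judged N7 to be open to attack. The neighbouring lone pair should raise its nucleophilicity a little, while the diazine ring should be electron-poor. The amino substituent should donate into the ring, and the forecaster mistakenly thought it would help carry the positive charge, which resonance cannot pass to a group meta to N7. The forecaster concluded that this nucleophile should be about as good as a simple pyridine or somewhat better. Bromide was expected to be a better leaving group than chloride. The large framework should lower the barrier slightly, but the forecaster would not count on much of a gain. The transition state should be fairly late, with C9-Br5 stretched beyond its normal length and N7-C9 clearly longer than the final bond.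

Now we can turn to the calculation.

A neural network potential named OrbMol v2 provided geometries and energies.

Gas-phase electronic energy is meant, counted from the partners' complex, except where stated.

For this step the computation yields a barrier of 31.3 kcal/mol. The blind forecast of 22.0 kcal/mol for the barrier came out 9.3 kcal/mol too low. The path began from a single initial conformer.

Next, let us ask how far each bond has changed. Wiberg bond orders and charges stem from GFN2-xTB. The optimised structure shows a bond order of 0.42 for N7-C9 at the saddle beside a bond order of 0.50 for C9-Br5.

Now the lengths, one bond at a time. The carbon-bromine bond shows a C9-Br5 length of 1.94 Å at the start of the path and C9-Br5 measuring 2.49 Å at the saddle. The guess of 2.43 Å for C9-Br5 ended up 0.06 Å too short.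

The new bond, in turn, has N7-C9 of length 1.47 Å at the path's product end and N7-C9 measuring 1.90 Å in the transition structure. The forecast of 2.00 Å for N7-C9 lay 0.10 Å too long. The potential aims to copy ωB97M-V in def2-TZVPD.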